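I have one reaction in front of me: `COC(=O)C[NH2+:3][BH3-:5].c1csc([CH:6]=[O:9])c1>>COC(=O)C[NH:3][BH2:5].c1csc([CH2:6][OH:9])c1`. The forecaster reasoned that this trade should pay: a weak boron-hydrogen bond and an ammonium-type nitrogen-hydrogen bond would go, and a strong carbon-hydrogen bond and an oxygen-hydrogen bond would come.

As drawn, from left to right, this step is a transfer of two hydrogens from an amine borane to a carbonyl group.

Partner A is `[BH3-:5][NH2+:3]CC(=O)OC`, which bears B5, N3, H3 and H5, and partner B is `[O:9]=[CH:6]c1cccs1`, which bears C6 and O9.

I read the drawing slowly. In partner A, N3 carries a formal plus charge and B5 carries a formal minus charge. N3 holds H3. B5 holds H5. A methylene group joins N3 to the ester group. In partner B, C6 is the aldehyde carbon. It is double-bonded to O9 and it sits on the thiophene ring. That ring has five members, one of them sulfur. So H3 must leave N3 and end on O9. H5 must leave B5 and end on C6. H3-O9 and H5-C6 form. H3-N3 and B5-H5 break. C6-O9 drops to a single bond.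

Now the substituents. The forecaster reasoned that the ester group would make the proton on N3 more acidic. It thought that the same group would slightly reduce hydride donation from boron. It argued that the thiophene ring would make C6 somewhat less electrophilic than a simple alkyl aldehyde carbon. It concluded that these effects would roughly balance. It inferred its barrier from that balance. The forecaster reasoned that an exothermic step with two coupled transfers should have an early transition state. It pictured the forming hydrogen-carbon and hydrogen-oxygen distances as still long at that point.

I stop there with the forecast and make no guess of my own. My plan is fixed: lengths, then bond orders, then energies.

I start with the bonds that must break. The path opens with H3-N3 at 1.03 Å at the reactant end of the path and B5-H5 at 1.23 Å. At the saddle point I move to the same two bonds. Next come H3-N3 at 1.17 Å at the transition state and B5-H5 at 1.38 Å.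

Now the new bond to carbon. The optimised structure has H5-C6 at 1.38 Å. The forecast of 1.45 Å for H5-C6 was 0.07 Å too long, which counts as a hit.

On to the oxygen side. Here I find H3-O9 at 1.32 Å. The forecast of 1.35 Å for H3-O9 was 0.03 Å too long, which counts as a hit.

I want a yardstick for those two. The path ends with H5-C6 at 1.11 Å at the product end of the path and H3-O9 at 0.97 Å.

Lengths are done. Charges are IAO charges and bond orders are Wiberg bond orders in the IAO basis, at B3LYP-D3(BJ)/def2-SVP. How far has each bond come? I take the pairs one at a time. For the two bonds that break, the bond order of H3-N3 at the transition state, 0.56, is larger than that of B5-H5, 0.49. For the two that form, the bond order of H5-C6 at the transition state, 0.44, is larger than that of H3-O9, 0.33.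

Now I put those orders on a scale from start to finish. H3-O9 has covered 37% of the way to its product bond order at the transition state, and H5-C6 has covered 47% of the way to its product bond order. On the breaking side, H3-N3 has covered 34% of the way to its product bond order, and B5-H5 has covered 50% of the way to its product bond order. At the transition state, H3-N3 is less advanced than B5-H5. B5-H5 and H5-C6 are about equally far along at the transition state.

C6-O9 and B5-N3 also need a look. The structure there has a bond order of 1.33 for C6-O9 at the transition state and a bond order of 0.93 for B5-N3.

I pull the four changing bonds into one figure. On average the four forming and breaking bonds stand at 42% of their change in bond order. I also record a synchronicity of 0.90 at the transition state. Now the shape of the transition state: the blind forecast that the transition state would be early does not hold: the transition state is central. The path has a single stage.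

Energies are the last item on my plan. The level is ωB97M-V/def2-TZVP//B3LYP-D3(BJ)/def2-SVP in the gas phase, the energies are given in electronic energy with zero-point energy and a barrier is counted from the separated molecules, unless something else is named. I begin with the whole step. The two sides differ by a reaction energy of -16.5 kcal/mol between the separate, relaxed molecules of the two sides, in electronic energy with zero-point energy at ωB97M-V/def2-TZVP//B3LYP-D3(BJ)/def2-SVP in the gas phase.

What does it cost to bend the two molecules into their saddle-point shapes, and what comes back? The 24.4 kcal/mol of electronic energy to distort partner A, the 15.0 kcal/mol of electronic energy to distort partner B and the electronic interaction energy of -37.0 kcal/mol between them add up to the barrier of 2.4 kcal/mol in electronic energy above the separated molecules at B3LYP-D3(BJ)/def2-SVP in the gas phase. Between the two partners, the electronic distortion energy of partner B at B3LYP-D3(BJ)/def2-SVP in the gas phase, 15.0 kcal/mol, is smaller than that of partner A, 24.4 kcal/mol.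

One question remains: how high is the pass? I commit to the figure on the home level. The calculation arrives at a barrier that comes to 7.5 kcal/mol above the separated molecules, in electronic energy with zero-point energy at ωB97M-V/def2-TZVP//B3LYP-D3(BJ)/def2-SVP in the gas phase. The blind forecast of 18.0 kcal/mol for the barrier in electronic energy with zero-point energy above the separated molecules at ωB97M-V/def2-TZVP//B3LYP-D3(BJ)/def2-SVP in the gas phase was 10.5 kcal/mol too high.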